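The groups on and next to the reacting atoms can be read from the reaction as drawn: `C[C:4](/[CH:6]=[C:3](/C=O)[CH:9]=[CH2:8])=[C:7]=O>>C[C:4]1=[CH:6][C:3](C=O)=[CH:9][CH2:8][C:7]1=O`. The step drawn here, read from left to right, is a six-electron ring closure of a dienylketene to a cyclohexa-2,4-dienone. In the reactant, C7 is the ketene carbon that bears the oxygen atom, and it is doubly bonded to C4, which carries a methyl group. C4 is joined by a single bond to C6, a carbon with one hydrogen, and C6 is doubly bonded to C3. C3 carries a formyl group and a vinyl group, in which C9, with one hydrogen, is doubly bonded to the methylene end C8. The new bond C7-C8 forms between the ketene carbon and that methylene end, and a six-membered ring closes. In the same step, C7-C4 drops to a single bond, C4-C6 rises to a double bond, C6-C3 drops to a single bond, C3-C9 rises to a double bond, and C9-C8 drops to a single bond. In the product, C7 is the carbonyl carbon of a ring ketone, flanked by the methyl-bearing C4 and the ring methylene C8. A solvent model enters by single points alone, on the geometries optimised in the gas phase; barriers are heights above the minimum at the reactant end of the path; one level serves throughout, B3LYP-D3(BJ)/def2-SVP, and the energies are electronic. For this step the calculation gives a barrier of 5.2 kcal/mol in the gas phase and of 5.0 kcal/mol in a conductor-like polarizable continuum model of toluene: the change of medium shifts the barrier by -0.2 kcal/mol. Among the steps counted for the class, 67 in all, the same change of medium shifts the barrier by -0.2 kcal/mol in the median, and by -0.3 kcal/mol to -0.1 kcal/mol in eight of ten; this step is one of the counted; it lies within that span. If a further step of this class is in question, the barrier in the conductor-like model of toluene is estimated as the one in the gas phase less 0.2 kcal/mol; the margin that goes with the estimate is 0.1 kcal/mol, the span's greatest distance from the median; the margin is as wide as the shift scatters in the class and says nothing of a model's accuracy. For the step at hand, 5.2 kcal/mol less 0.2 kcal/mol gives 5.0 kcal/mol, the very value computed in the conductor-like model of toluene, to the tenth; without the 0.2 kcal/mol of the rule the gap is 0.2 kcal/mol.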